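Here is the problem as it is set. You are given the step `C1C/[C:5](=[N:4]/[H])[O:1][CH2:7]C1>>[H][H].C(C[C:5]#[N:4])C[CH:7]=[O:1]`, in which one ring compound gives dihydrogen and an open-chain cyano aldehyde. How high is the barrier above the reactant, and what kind of transition state is this?

The data set of Grambow, Pattanaik and Green reports no path followed down from this saddle point; it checked that the motion of the imaginary mode fits the bonds that change. The saddle point and the energies at B97-D3/def2-mSVP are the set's: electronic energies with zero-point energy in the gas phase, each side as the set optimised it, the molecules of a side together as one complex. Ours, at B3LYP-D3(BJ)/def2-SVP on the set's geometries, are the bond orders (Wiberg, IAO basis), the IAO charges and any energy named at that level.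

Begin with the drawn structures. The reactant is a six-membered ring that holds O1, with the imine carbon C5 on one side of the oxygen and the methylene carbon C7 on the other. N4 sits outside the ring on C5 and carries H4. Which bonds change? H4-H7 forms. C7-H7 breaks, N4-H4 breaks, and C5-O1 breaks, which opens the ring. In the products C5 and N4 make up the cyano group, and C7 and O1 the aldehyde group. The six reacting atoms close a ring of their own at the saddle point.

How high would you put the barrier with no computer at hand? The forecaster reasoned that two strong bonds to hydrogen must give way while the bond between the two hydrogens is still forming. It reasoned that bringing the two hydrogens close to each other would demand distortion, and that the barrier should therefore be costly. The calculation gives a barrier above the reactant that comes to 68.3 kcal/mol. On the barrier: the blind forecast of 68.0 kcal/mol for the barrier came out 0.3 kcal/mol too low, which counts as a hit. Beside it stand a reaction energy that comes to 16.4 kcal/mol and a reverse barrier above the products' complex that comes to 51.8 kcal/mol.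

What about the ring-opening bond? The forecaster expected it to be stretched but not gone, because C5 should still lean on the oxygen while C7 takes on carbonyl character. On that distance: the blind forecast of 1.95 Å for C5-O1 at the transition state came out 0.08 Å too short, which counts as a hit. And the new bond? The forecaster thought that the two hydrogens would be drawn close to each other to support the breaking bonds. On that distance: the forecast of 1.02 Å for H4-H7 came out 0.03 Å too long, which counts as a hit.

How far has each bond come at the saddle point? On the oxygen side, C5-O1 has made 71% of its change in bond order, and for the new bond, H4-H7 has made 39% of its change in bond order. For the two bonds to hydrogen, at the transition state, N4-H4 and C7-H7 are about equally far along. Over the whole set, the four forming and breaking bonds have made 54% of their change in bond order on average at the transition state, and this is a central transition state.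

Answer: a barrier of 68.3 kcal/mol above the reactant at B97-D3/def2-mSVP; a central transition state.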